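Groups at the reacting atoms, straight from the drawing: `C[C:9](C)=[CH2:5].C=C(O)[C:3](=[CH2:1])[CH3:7]>>C=C(O)[C:3]([CH2:1][C:9](C)(C)[CH3:5])=[CH2:7]`. The bonds that change in this step: a carbon-carbon bond forms, a carbon-hydrogen bond forms, a carbon-hydrogen bond breaks, a carbon-carbon single bond becomes a double bond and two carbon-carbon double bonds become single bonds; the members of its class, steps that start from two molecules, drawn from a public data set and recomputed here, share this pattern. In the steps of one class the same bonds change and the same ones share an atom; the members have at most 10 non-hydrogen atoms.

The left-hand molecule is isobutene. C9 bears two methyl groups and no hydrogen, and its double bond runs to C5, a methylene end with two hydrogens. The right-hand molecule is a diene with a substituent on each inner carbon. C3 is the inner carbon that bears a methyl group; that methyl carbon is C7, with H7 as one of its three hydrogens. C3 itself bears no hydrogen. Its double bond runs to C1, a methylene end, and its third neighbour is the other inner carbon, which bears a hydroxyl group and a methylene end of its own. Neither molecule carries a formal charge as drawn.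

H7 moves from C7 to C5: C7-H7 breaks and C5-H7 forms. C9-C1 forms and joins the two molecules. C9-C5 drops to a single bond, C1-C3 drops to a single bond, and C3-C7 rises to a double bond. At the saddle point the reacting atoms H7, C5, C9, C1, C3 and C7 form a ring of six atoms.

New in the product: C9 is now the centre of a tert-butyl group, with C5 as a methyl group that holds the former H7, and C1 is a methylene link from that group to C3. C3 carries C7 as its new methylene end.

Both barriers are electronic energies in the gas phase, counted from the separated molecules, on geometries from B3LYP-D3(BJ)/def2-SVP. Between M06-2X/def2-TZVP and ωB97M-V/def2-TZVP this step's barrier moves by +0.6 kcal/mol: from 37.8 kcal/mol to 38.4 kcal/mol. Among the 41 steps of its class computed alike the median move is +1.1 kcal/mol; between +0.5 kcal/mol and +1.5 kcal/mol lie eight of ten: this step lies inside that span. The barrier at ωB97M-V/def2-TZVP of a next step computed alike is estimated by its barrier at M06-2X/def2-TZVP with the class's median added, give or take 0.6 kcal/mol: eight of ten or more of the counted steps lay inside. Taken as it is, this step's barrier at M06-2X/def2-TZVP misses the one at ωB97M-V/def2-TZVP by 0.6 kcal/mol; with the median added it reads 38.9 kcal/mol and misses by 0.5 kcal/mol: within the allowance. This step belongs to the 41 steps counted.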